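Which groups sit on the reacting atoms of `CCC/[C:1](C)=[S+:2]/[O-:6].CCOC(=O)[C:9]#[CH:3]>>CCC[C@:1]1(C)[S:2][O:6][C:9](C(=O)OCC)=[CH:3]1`? In the sulfine `CCC/[C:1](C)=[S+:2]/[O-:6]`, C1 bears a methyl group and a propyl group and is double-bonded to S2, and S2 carries O6. In the alkyne `CCOC(=O)[C:9]#[CH:3]`, a triple bond joins C3 and C9; C9 bears the ethyl ester group and C3 bears a hydrogen atom.

The step drawn here, read from left to right, is a 1,3-dipolar cycloaddition of a sulfine (a thiocarbonyl oxide) to an alkyne.

Where do the formal charges stand as drawn? S2 carries a positive charge and O6 a negative charge, all within the sulfine. The alkyne is drawn with no formal charge. C1 carries no hydrogen atom, and the propyl group joins it by a methylene end. The carbonyl carbon of the ester stands directly on C9.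

Which atoms of the two molecules are joined? Two bonds form: C1-C3 and O6-C9. The carbon of the sulfine binds the alkyne carbon with the hydrogen atom, and the oxygen of the sulfine binds the alkyne carbon with the ester group.

What becomes of the multiple bonds? C1-S2 drops to a single bond and C3-C9 drops to a double bond. S2-O6 is drawn as a single bond on both sides of the arrow.

What shape do the reacting atoms take at the saddle point? There, C1, S2, O6, C9 and C3 form a ring of five atoms.

What is new in the product `CCC[C@:1]1(C)[S:2][O:6][C:9](C(=O)OCC)=[CH:3]1`? It holds a five-membered ring with sulfur and oxygen side by side. C1 is now a stereocentre, drawn in one configuration, with its methyl and propyl groups, S2 and C3 around it. C9 now bears O6 beside the ester group, and C3 keeps its hydrogen atom. S2 and O6 are drawn free of formal charge.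

The geometries come from B3LYP-D3(BJ)/def2-SVP; the barriers, electronic energies in the gas phase, count from the separated molecules. 11.2 kcal/mol at B3LYP-D3(BJ)/def2-SVP, 19.3 kcal/mol at B3LYP-D3(BJ)/def2-TZVP: this step's barrier moves by +8.1 kcal/mol between the two. Its class, 511 steps computed alike, has a median of +8.2 kcal/mol for that change, with eight of ten from +6.9 kcal/mol to +9.8 kcal/mol: this step lies inside that span. Add the class's median to a barrier at B3LYP-D3(BJ)/def2-SVP: in eight of ten or more of these steps the sum lay within 1.6 kcal/mol of the barrier at B3LYP-D3(BJ)/def2-TZVP; on a next step of the class allow for as much. For this step too the sum came within the allowance: 19.4 kcal/mol, 0.1 kcal/mol from its barrier at B3LYP-D3(BJ)/def2-TZVP.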